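In `COC(=O)[N:4]=[N+:7]=[N-:3].C[C:9](C1OCCO1)=[CH2:5]>>COC(=O)[N:4]1[N:7]=[N:3][CH2:5][C@:9]1(C)C1OCCO1` two bonds have to be made, N4-C9 and N3-C5. N4 carries the methoxycarbonyl group, and N3 is the terminal nitrogen of the azide. On the alkene, C9 bears a methyl group and a ring with two oxygen atoms, while C5 is the methylene end. So the terminal nitrogen meets the methylene end, and the nitrogen with the ester group meets the substituted carbon. In the drawing, C9-C5 drops to a single bond, and N4-N7 drops to a single bond as well. N4, N7, N3, C5 and C9 end up in a new ring of five atoms.

The step drawn here, read from left to right, is a 1,3-dipolar cycloaddition of an azide to an alkene.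

Which structures do the energies rest on? The saddle point and the minima on both sides were optimised at B3LYP-D3(BJ)/def2-SVP. At that saddle point the reacting atoms form a ring of five atoms. Every other level in this text is a single point on those same geometries.

How high is the barrier at the level of the optimisation, and what is the energy of the whole step? The setting, unless another is named: electronic energy, B3LYP-D3(BJ)/def2-SVP, the gas phase, with a barrier measured from the separated molecules. The calculation places the saddle point at a barrier of 11.3 kcal/mol at B3LYP-D3(BJ)/def2-SVP in the gas phase, in electronic energy, above the separated molecules. The step as a whole carries a -32.9 kcal/mol reaction energy at B3LYP-D3(BJ)/def2-SVP in the gas phase, in electronic energy, between the separate, relaxed molecules of the two sides.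

What do the other levels give for these structures, and how far does each value lie from that barrier? Start with B3LYP/6-31G(d). On those geometries the calculation yields a barrier of 17.6 kcal/mol at B3LYP/6-31G(d)//B3LYP-D3(BJ)/def2-SVP in the gas phase, in electronic energy, above the separated molecules. Beside it stands a -26.2 kcal/mol reaction energy at B3LYP/6-31G(d)//B3LYP-D3(BJ)/def2-SVP in the gas phase, in electronic energy, between the separate, relaxed molecules of the two sides. Going from B3LYP-D3(BJ)/def2-SVP to B3LYP/6-31G(d)//B3LYP-D3(BJ)/def2-SVP, in electronic energy in the gas phase, raises the barrier, counted from the separated molecules, by 6.3 kcal/mol.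

What does M06-2X/6-31G(d) give, with the same basis set and another functional? The saddle point now stands at a barrier of 16.2 kcal/mol at M06-2X/6-31G(d)//B3LYP-D3(BJ)/def2-SVP in the gas phase, in electronic energy, above the separated molecules. For the whole step the calculation has a -39.4 kcal/mol reaction energy at M06-2X/6-31G(d)//B3LYP-D3(BJ)/def2-SVP in the gas phase, in electronic energy, between the separate, relaxed molecules of the two sides. Going from B3LYP-D3(BJ)/def2-SVP to M06-2X/6-31G(d)//B3LYP-D3(BJ)/def2-SVP, in electronic energy in the gas phase, raises the barrier, counted from the separated molecules, by 4.9 kcal/mol.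

Two levels remain, with one functional and two basis sets. What comes out of PBE0-D3(BJ)/def2-SVP, which uses the basis set of the optimisation? On the same geometries the result is a barrier of 11.9 kcal/mol at PBE0-D3(BJ)/def2-SVP//B3LYP-D3(BJ)/def2-SVP in the gas phase, in electronic energy, above the separated molecules. The whole step comes with a -40.3 kcal/mol reaction energy at PBE0-D3(BJ)/def2-SVP//B3LYP-D3(BJ)/def2-SVP in the gas phase, in electronic energy, between the separate, relaxed molecules of the two sides. Going from B3LYP-D3(BJ)/def2-SVP to PBE0-D3(BJ)/def2-SVP//B3LYP-D3(BJ)/def2-SVP, in electronic energy in the gas phase, moves the barrier, counted from the separated molecules, by 0.6 kcal/mol: the two values count as about the same.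

And what of PBE0-D3(BJ)/def2-TZVP, the last one? The same saddle point stands at a barrier of 15.8 kcal/mol at PBE0-D3(BJ)/def2-TZVP//B3LYP-D3(BJ)/def2-SVP in the gas phase, in electronic energy, above the separated molecules. The step as a whole shows a -33.8 kcal/mol reaction energy at PBE0-D3(BJ)/def2-TZVP//B3LYP-D3(BJ)/def2-SVP in the gas phase, in electronic energy, between the separate, relaxed molecules of the two sides. Going from B3LYP-D3(BJ)/def2-SVP to PBE0-D3(BJ)/def2-TZVP//B3LYP-D3(BJ)/def2-SVP, in electronic energy in the gas phase, raises the barrier, counted from the separated molecules, by 4.5 kcal/mol.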